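Notes to self on what "the barrier" of this ring opening means. Start from the drawing: `CCO[C@@:9]1(C)[O:1][O:7][O:6][CH2:2]1` is a five-membered ring made of C9, O1, O7, O6 and C2, with three oxygens in a row. C9 carries a methyl group and an ethoxy group; C2 is a plain methylene with nothing else on it. To reach `[CH2:2]=[O:6]` and `CCO/[C:9](C)=[O+:1]/[O-:7]`, C9-C2 breaks and O7-O6 breaks. O6 leaves with C2, while O1 and O7 stay on C9. In the drawn products O6-C2 rises to a double bond and C9-O1 rises to a double bond, with a formal plus on O1 and a formal minus on O7.

What would one say without any numbers? The forecaster reasoned that the ethoxy oxygen could share its lone pair toward the positive end growing at C9 and O1. It reasoned that charge separation should already be present on the way up, so the two groups on C9 should ease the climb. The forecaster thought the oxygen-oxygen bond weak and the ring itself high in energy, and it expected an easy opening. For the energy balance the forecaster argued that two new pi systems and the relief of lone-pair repulsion among the three oxygens should pay for the two lost sigma bonds. It expected the alkoxy group on the oxide fragment to tip the step toward release of energy.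

Convention before any number: energies are given in electronic energy at ωB97M-V/def2-TZVP//B3LYP-D3(BJ)/def2-SVP in the gas phase, unless something else is named, and a barrier is counted from the reactant at its lowest located minimum. For the saddle point the calculation finds a barrier in electronic energy above the reactant at its lowest located minimum at ωB97M-V/def2-TZVP//B3LYP-D3(BJ)/def2-SVP in the gas phase that comes to 25.7 kcal/mol. On the height of the climb, the blind forecast of 13.0 kcal/mol for the barrier in electronic energy above the reactant at its lowest located minimum at ωB97M-V/def2-TZVP//B3LYP-D3(BJ)/def2-SVP in the gas phase was 12.7 kcal/mol too low. Across the two sides there is a -4.0 kcal/mol reaction energy in electronic energy between the separate, relaxed molecules of the two sides at ωB97M-V/def2-TZVP//B3LYP-D3(BJ)/def2-SVP in the gas phase. The blind forecast of -8.0 kcal/mol for the reaction energy in electronic energy between the separate, relaxed molecules of the two sides at ωB97M-V/def2-TZVP//B3LYP-D3(BJ)/def2-SVP in the gas phase was 4.0 kcal/mol too low.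

Now the same saddle point in other kinds of energy. With vibrations at their lowest level included, going from electronic energy to electronic energy with zero-point energy at B3LYP-D3(BJ)/def2-SVP in the gas phase lowers the barrier, counted from the reactant at its lowest located minimum, by 1.8 kcal/mol. Next in line, going from electronic energy to enthalpy at B3LYP-D3(BJ)/def2-SVP in the gas phase lowers the barrier, counted from the reactant at its lowest located minimum, by 1.7 kcal/mol. The free energy of activation is the free-energy gap between the saddle point and the starting minimum, with thermal and entropic terms taken from the vibrations, rotations and translations of each. Computed that way, the step has a barrier in free energy (harmonic, 1 atm) above the reactant at its lowest located minimum at ωB97M-V/def2-TZVP//B3LYP-D3(BJ)/def2-SVP in the gas phase that comes to 24.2 kcal/mol. Changing the handling of the soft vibrations gives a barrier in free energy (low modes after Grimme, 1 atm) above the reactant at its lowest located minimum at ωB97M-V/def2-TZVP//B3LYP-D3(BJ)/def2-SVP in the gas phase that comes to 23.9 kcal/mol. The other standard state leaves a barrier in free energy (harmonic, 1 M) above the reactant at its lowest located minimum at ωB97M-V/def2-TZVP//B3LYP-D3(BJ)/def2-SVP in the gas phase that comes to 24.2 kcal/mol.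

Last, the starting point of the count. The path from the saddle point ends in a minimum of its own, and from there the step shows a barrier in electronic energy above the minimum at the reactant end of the path at ωB97M-V/def2-TZVP//B3LYP-D3(BJ)/def2-SVP in the gas phase that comes to 24.0 kcal/mol. ωB97M-V/def2-TZVP puts the barriers of this class too high, and here B3LYP-D3(BJ)/def2-SVP happens to be the better guide: in the gas phase it gives this step an electronic barrier of 14.0 kcal/mol above the minimum at the reactant end of the path.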